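Look at the reaction as drawn, `Cl[C:4](=[CH2:6])/[CH:5]=[CH:1]\[CH3:3]>>Cl/[C:4]([CH3:6])=[CH:5]/[CH:1]=[CH2:3]`, and begin with what sits on the atoms that react. Which groups do you find there? C3 is a methyl carbon at one end of an open chain of five carbons, and H3 is one of its three hydrogens. At the other end stands C6, a methylene end with two hydrogens. Its neighbour C4 bears the chlorine atom, the one atom in the molecule that is neither carbon nor hydrogen. Between C4 and C3 lie C5 and C1, each with one hydrogen. In the reactant, C4 and C3 stand on the same side of the double bond between C5 and C1. What, then, is this molecule? It is a chlorinated open-chain diene, with double bonds at C4-C6 and C1-C5 and a single bond at C5-C4. The product has the same atoms and is a diene too, with double bonds at C5-C4 and C3-C1 and a single bond at C1-C5.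

As drawn, from left to right, this step is a [1,5]-sigmatropic hydrogen shift.

Which bonds change? Follow H3. The H3-C3 bond breaks at one end of the chain, and the new bond H3-C6 forms at the other. One bond forms and one breaks, and the remaining changes run through the carbons between them. C3-C1 rises to a double bond. C1-C5 drops to a single bond. C5-C4 rises to a double bond. C4-C6 drops to a single bond.

What has become of the two ends? C3 was a methyl carbon and is now a methylene end. C6 was a methylene end and is now a methyl carbon, attached to C4. And the chlorine? It stays on C4, which in the product bears the chlorine atom, the new methyl group and the double bond to C5. C5 and C1 each keep their one hydrogen. In the product, C1 and C6 stand on the same side of the double bond between C5 and C4.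

Six bonds change, and the calculation has followed the path from the saddle point down to both ends. How far have the bonds come at the saddle point, and where does that place this step among its like?

At B3LYP-D3(BJ)/def2-SVP in the gas phase: electronic energies, counted from the minimum at the reactant end of the path; a bond's progress is the share made of its change in Wiberg bond order between the path's two ends. This step's barrier is 33.0 kcal/mol and its reaction energy -0.8 kcal/mol. At the saddle point H3-C6 measures 1.44 Å (bond order 0.46) and H3-C3 measures 1.43 Å (bond order 0.47). At the saddle point the two forming and breaking bonds have come 50% of their way on the mean; its class, 508 steps computed alike, has a median of 49%, with eight of ten from 47% to 51%: this step lies at the upper edge of that span. Cut in two at their median reaction energy, -3.4 kcal/mol, these steps part so: the half with the lower reaction energies has its saddle points at a median of 49%, the other half at 50%: in this class the two halves do not part clearly; this step is of the half with the higher reaction energies. Three classes computed alike, in the order of their median reaction energies, each with that median and with the median of how far the bonds have come at its saddle points: 223 steps of the kind a 1,3-dipolar cycloaddition of a nitrone to an alkyne: -43.3 kcal/mol, 31%; 614 steps of the kind a hetero-Diels-Alder reaction of a diene with a heterodienophile: -15.4 kcal/mol, 43%; this step's own class, 508 steps: -3.4 kcal/mol, 49%.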